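In `C/[CH:1]=[CH:5]\[CH:7]=[O:6].C[C:9](c1ccccc1)=[CH2:4]>>C[C@H:1]1[CH:5]=[CH:7][O:6][C@@:9](C)(c2ccccc2)[CH2:4]1`, one molecule carries a methyl group on C1 and ends at C7 in the aldehyde oxygen O6; the other carries a methyl group and a phenyl ring on C9, beside a methylene end at C4. Two bonds form, C1-C4 and O6-C9, and these close the six-membered ring of the product. In that ring C5-C7 rises to a double bond, while C1-C5, C7-O6 and C4-C9 each drop to a single bond. The transition state is endo, with methyl as the reference group, and its reacting atoms form a ring of six atoms. As drawn, from left to right, this step is a hetero-Diels-Alder reaction of a heterodiene with an alkene.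

How high is the saddle point of this step? Which number deserves the name of the barrier, and what happens to it when the kind of energy or the starting point of the count is changed?

The setting, unless another is named: electronic energy, ωB97M-V/def2-TZVP//B3LYP-D3(BJ)/def2-SVP, the gas phase, with a barrier measured from the separated molecules. For this saddle point the calculation gives a 23.0 kcal/mol barrier at ωB97M-V/def2-TZVP//B3LYP-D3(BJ)/def2-SVP in the gas phase, in electronic energy, above the separated molecules. Zero-point energy is the next term, and with it the saddle point stands at a 24.6 kcal/mol barrier at ωB97M-V/def2-TZVP//B3LYP-D3(BJ)/def2-SVP in the gas phase, in electronic energy with zero-point energy, above the separated molecules. Enthalpy comes next, with a 23.8 kcal/mol barrier at ωB97M-V/def2-TZVP//B3LYP-D3(BJ)/def2-SVP in the gas phase, in enthalpy, above the separated molecules. Free energy comes after that, and its harmonic form gives a 38.4 kcal/mol barrier at ωB97M-V/def2-TZVP//B3LYP-D3(BJ)/def2-SVP in the gas phase, in free energy (harmonic, 1 atm), above the separated molecules. As a shift, the barrier, counted from the separated molecules, rises by 15.4 kcal/mol when free energy (harmonic, 1 atm) takes the place of electronic energy at B3LYP-D3(BJ)/def2-SVP in the gas phase. Treating the low modes after Grimme leads to a 38.8 kcal/mol barrier at ωB97M-V/def2-TZVP//B3LYP-D3(BJ)/def2-SVP in the gas phase, in free energy (low modes after Grimme, 1 atm), above the separated molecules.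

The standard state is the reference concentration of each dissolved species, to which its free energy is referred. A change of standard state brings a 36.5 kcal/mol barrier at ωB97M-V/def2-TZVP//B3LYP-D3(BJ)/def2-SVP in the gas phase, in free energy (harmonic, 1 M), above the separated molecules. With the low modes after Grimme, the same change brings a 36.9 kcal/mol barrier at ωB97M-V/def2-TZVP//B3LYP-D3(BJ)/def2-SVP in the gas phase, in free energy (low modes after Grimme, 1 M), above the separated molecules.

From where is the barrier counted? Every value so far starts from the separated molecules. The complex of the two partners offers a second zero, and from it the calculation arrives at a 30.0 kcal/mol barrier at ωB97M-V/def2-TZVP//B3LYP-D3(BJ)/def2-SVP in the gas phase, in electronic energy, above the complex of the two partners. In free energy, the same zero yields a 32.0 kcal/mol barrier at ωB97M-V/def2-TZVP//B3LYP-D3(BJ)/def2-SVP in the gas phase, in free energy (low modes after Grimme, 1 M), above the complex of the two partners. How far apart do the two zeros lie? Counted from the complex of the two partners the barrier in electronic energy at B3LYP-D3(BJ)/def2-SVP in the gas phase is 9.0 kcal/mol higher than counted from the separated molecules. The depth of the complex is no sharp number here: in a double-zeta basis close partners borrow each other's basis functions, and that lowers both the complex and the transition state by a few kcal/mol against the separated molecules.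

Where does the step lead? The path shows a reaction energy of -20.4 kcal/mol at B3LYP-D3(BJ)/def2-SVP in the gas phase, in electronic energy, between the minima at the two ends of the path. It also shows a reaction energy of -24.8 kcal/mol at ωB97M-V/def2-TZVP//B3LYP-D3(BJ)/def2-SVP in the gas phase, in electronic energy, between the minima at the two ends of the path.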